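The forecaster reasoned from `C1CC1C[C:6](=[O:2])[CH2:8][SiH3:1]>>C1CC1C[C:6]([O:2][SiH3:1])=[CH2:8]` that the silicon on C8 would migrate across the carbonyl to O2. As drawn, from left to right, this step is a 1,3-shift of a silyl group from carbon to oxygen. Reading the drawing for myself: C8 carries Si1 and is joined to the carbonyl carbon C6, and C6 also bears a cyclopropylmethyl group. Si1 has three hydrogens on it. The right-hand side shows Si1 on O2, so Si1-O2 forms and Si1-C8 breaks; C6-O2 drops to a single bond and C8-C6 rises to a double bond. The cyclopropane ring has three carbons and is drawn the same on both sides, and so is the methylene that links it to C6.

Back to the forecast. The forecaster pictured a cyclic arrangement of Si1, C8, C6 and O2 with silicon bonded to the departing carbon and the arriving oxygen at once. It reasoned that silicon would tolerate this five-coordinate-like arrangement because of its large size and low-lying acceptor orbitals. The forecaster assumed that silicon would still have to become roughly trigonal bipyramidal at a cost in energy. It expected the cyclic arrangement itself to cost energy too. The forecaster expected little resistance from a silyl group carrying only hydrogens. The cyclopropylmethyl group should alter the barrier little from one carbon away. From these costs the forecaster inferred a figure for the barrier. The forecaster expected the silicon-carbon bond to be stretched well beyond its normal length at the transition state. It expected the silicon-oxygen bond to stay considerably longer than in the product. The forecaster guessed a value for each of these two distances. It judged that the two partial bonds would be comparably complete, which would make the transition state central.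

Now the calculation, geometry first. The bond that breaks comes in with Si1-C8 measuring 1.90 Å at the reactant end of the path. The optimised structure has Si1-C8 measuring 2.25 Å at the transition state. The forecast of 2.25 Å for Si1-C8 came out exactly right, which counts as a hit. The bond that forms ends up with Si1-O2 measuring 1.68 Å at the product end of the path. Its partial form in the optimised structure comes with Si1-O2 measuring 1.93 Å at the transition state. The forecast of 2.05 Å for Si1-O2 came out 0.12 Å too long, which counts as a hit. This structure carries a single imaginary frequency of 490i cm-1. Of the stretching of the two forming and breaking bonds in the imaginary mode, Si1-C8 makes up 67%.

Energies next. Energies are given in electronic energy with zero-point energy at ωB97M-V/def2-TZVP//B3LYP-D3(BJ)/def2-SVP in the gas phase, unless something else is named, and a barrier is counted from the minimum at the reactant end of the path. The climb comes out as a 26.9 kcal/mol barrier in electronic energy with zero-point energy above the minimum at the reactant end of the path at ωB97M-V/def2-TZVP//B3LYP-D3(BJ)/def2-SVP in the gas phase. The blind forecast of 31.0 kcal/mol for the barrier in electronic energy with zero-point energy above the minimum at the reactant end of the path at ωB97M-V/def2-TZVP//B3LYP-D3(BJ)/def2-SVP in the gas phase came out 4.1 kcal/mol too high. Over the full step the calculation has a reaction energy in electronic energy with zero-point energy between the minima at the two ends of the path at ωB97M-V/def2-TZVP//B3LYP-D3(BJ)/def2-SVP in the gas phase that comes to -7.6 kcal/mol.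

Then the electrons. By bond order is meant the Wiberg bond order in the IAO basis, by charge the IAO charge, at B3LYP-D3(BJ)/def2-SVP. For the charges, the calculation starts from Si1 with a charge of 0.64 e at the reactant end of the path and O2 with a charge of -0.40 e. Those two atoms then show Si1 with a charge of 0.76 e at the transition state and O2 with a charge of -0.50 e. How far have the bonds come by then? The two bonds to silicon show a bond order of 0.45 for Si1-O2 and a bond order of 0.42 for Si1-C8. The remaining pair in the cycle shows a bond order of 1.37 for C8-C6 and a bond order of 1.37 for C6-O2. Si1-O2 stands at 55% of its change in bond order, and Si1-C8 stands at 54% of its change in bond order. On average the two forming and breaking bonds stand at 55% of their change in bond order, with a synchronicity of 0.99 at the transition state. Along the path the bonds change in one stage. The blind forecast that the transition state would be central holds: the transition state is central.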